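`N#CC[N+:4]([B-:9](Cl)(Cl)[CH2:8][CH:1]=[CH2:2])=[CH2:3]`

The ring to watch has six atoms at the transition state: going around, C1, C2, C3, N4, B9, C8, then back to C1. Those labels sit on this step as drawn: `N#CC[N+:4]([B-:9](Cl)(Cl)[CH2:8][CH:1]=[CH2:2])=[CH2:3]>>N#CC[N:4]([B:9](Cl)Cl)[CH2:3][CH2:2][CH:1]=[CH2:8]`. Read the left side slowly. In the reactant `N#CC[N+:4]([B-:9](Cl)(Cl)[CH2:8][CH:1]=[CH2:2])=[CH2:3]`, B9 carries two chlorines and an allyl group attached through C8, and it is bonded to N4. N4 carries a cyanomethyl arm and is double bonded to the methylene carbon C3. Formal charges: minus on B9, plus on N4. Inside the allyl group, C8 is the carbon on boron, and C1 is double bonded to the terminal carbon C2.

Now the changes, straight from the drawing. C2-C3 forms and C8-B9 breaks in the same step. N4-C3 drops to a single bond, C2-C1 drops to a single bond, and C1-C8 rises to a double bond. The product `N#CC[N:4]([B:9](Cl)Cl)[CH2:3][CH2:2][CH:1]=[CH2:8]` is neutral at every atom as drawn: B9 still holds both chlorines and N4, and the chain on N4 runs through C3 and C2 to C1, which ends in a double bond to the methylene carbon C8. The allyl group has moved from B9 to C3, joined by its other end. The chlorines and the cyano group stay as they are in the drawing.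

Two paths leave this reactant, and both make and break these same bonds. They go by different names: the allyl shift over the chair and the allyl shift over the boat. On the first, the six ring atoms at the saddle point lie roughly as in the chair form of cyclohexane; on the second, roughly as in its boat form.

Bookkeeping for the bonds: charges are IAO charges and bond orders are Wiberg bond orders in the IAO basis, at B3LYP-D3(BJ)/def2-SVP. Open points for later me: How far has C2-C3 come at each saddle point, and how far has C8-B9 come? How high is each barrier? Does each saddle point sit nearer the reactant or the product? Does the gap between the barriers go with one of those two bonds?

Start with the chair. Here, C2-C3 has made 36% of its change in bond order at the transition state of the allyl shift over the chair path, and C8-B9 has made 18% of its change in bond order. Now the boat, same two bonds: C2-C3 has made 48% of its change in bond order at the transition state of the allyl shift over the boat path, and C8-B9 has made 33% of its change in bond order.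

Barriers next. Unless something else is named, an energy here is an electronic energy at ωB97M-V/def2-TZVP on geometries from B3LYP-D3(BJ)/def2-SVP in the gas phase and a barrier is counted from the reactant at its lowest located minimum. Set the two ring shapes side by side: going from the allyl shift over the boat path to the allyl shift over the chair path lowers the barrier in electronic energy above the reactant at its lowest located minimum at ωB97M-V/def2-TZVP//B3LYP-D3(BJ)/def2-SVP in the gas phase by 9.5 kcal/mol, from 16.4 kcal/mol to 6.9 kcal/mol. The allyl shift over the chair path is favoured over the allyl shift over the boat path, of the paths computed. For a second pair of barriers, the barrier in electronic energy above the reactant at its lowest located minimum at B3LYP-D3(BJ)/def2-SVP in the gas phase on the allyl shift over the boat path, 12.5 kcal/mol, is higher than that on the allyl shift over the chair path, 2.9 kcal/mol.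

Next, the overall step. The reaction energy in electronic energy between the reactant and the product, each at its lowest located minimum at ωB97M-V/def2-TZVP//B3LYP-D3(BJ)/def2-SVP in the gas phase on the allyl shift over the boat path, -23.3 kcal/mol, and that on the allyl shift over the chair path, -23.3 kcal/mol, are about the same. Charges at the saddle points come after that: the two paths are about the same in the charge on C2, the charge on C8, the charge on B9 and the charge on C3, all at the transition state.

Back to the two bonds, one question at a time. Within each saddle point, which of C2-C3 and C8-B9 has come further? At the transition state of the allyl shift over the chair path, C8-B9 is less advanced than C2-C3, and at the transition state of the allyl shift over the boat path, C8-B9 is less advanced than C2-C3. Where does each saddle point sit along its path? The transition state of the allyl shift over the chair path is early, and the transition state of the allyl shift over the boat path is central. Compare the forming bond across the two shapes: the share of its change in bond order that C2-C3 has made at the transition state of the allyl shift over the boat path, 48%, is larger than that at the transition state of the allyl shift over the chair path, 36%. The breaking bond gets the same comparison: the share of its change in bond order that C8-B9 has made at the transition state of the allyl shift over the chair path, 18%, is smaller than that at the transition state of the allyl shift over the boat path, 33%. Does the barrier go along with the share of its change that C8-B9 has made at the transition state? In this pair the lower barrier in electronic energy above the reactant at its lowest located minimum at ωB97M-V/def2-TZVP//B3LYP-D3(BJ)/def2-SVP in the gas phase goes with the smaller share of its change in bond order that C8-B9 has made at the transition state.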